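What can anyone know about this step before a calculation? The forecaster could see the two structures and the bonds that change, and it knew the level, the medium and what was asked; it could see no energy, no distance and no charge. The step as drawn is `O=[N+]([O-])c1ccc([N:5]=[N+:3]=[N-:4])cc1.CO/[CH:7]=[CH:8]/C>>CO[C@@H:7]1[N:4]=[N:3][N:5](c2ccc([N+](=O)[O-])cc2)[C@H:8]1C`.

The step drawn here, read from left to right, is a 1,3-dipolar cycloaddition of an azide to an alkene.

Partner A is `[N-:4]=[N+:3]=[N:5]c1ccc([N+](=O)[O-])cc1`, which bears N3, N4 and N5, and partner B is `C/[CH:8]=[CH:7]/OC`, which bears C7 and C8. N5 carries the aromatic ring, and the nitro group stands para to it on that ring. N3 is the middle nitrogen and N4 the terminal one. C7 carries the methoxy group and C8 the methyl group. Two bonds form, N5-C8 and N4-C7. N5-N3 drops to a single bond, and C8-C7 drops to a single bond. The product holds a five-membered ring of three nitrogens and two carbons.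

The forecaster reasoned, mistakenly, that N5 should be the electrophilic end of the azide, sharpened by the para nitro group; in an azide the electrophilic end is the terminal nitrogen, here N4. The forecaster judged that the methoxy group should make C8 the nucleophilic end of the alkene. From that pairing, N5-C8 should be rather short at the transition state, while N4-C7 should stay long. The forecaster argued that a small frontier gap should keep the barrier below that of an unactivated pairing. The loss of freedom on bringing two molecules together should still add a clear cost in free energy. The forecaster concluded that the forming bonds would remain stretched relative to their final lengths, and that the transition state would be central overall.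

Each of these claims needs its own test. What sort of path links the two ends? Along the path the bonds change in one stage, through a saddle point with a single imaginary frequency of 347i cm-1.

How far apart do N5 and C8 stand at that point? The calculation has an N5-C8 distance of 2.18 Å at the transition state. The forecast of 2.05 Å for N5-C8 is 0.13 Å shorter than the calculated value and counts as a hit.

The same question goes to the other new bond, and the optimised structure answers with an N4-C7 distance of 2.17 Å. The forecast of 2.40 Å for N4-C7 is 0.23 Å longer than the calculated value.

A distance means little without its end point. In the finished ring, the path arrives at an N5-C8 distance of 1.47 Å at the product end of the path and an N4-C7 distance of 1.49 Å.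

How far have the bonds come at the saddle point, then? Bond orders are Wiberg bond orders in the IAO basis and charges are IAO charges, at B3LYP-D3(BJ)/def2-SVP. The two new bonds stand at an N5-C8 bond order of 0.30 at the transition state and an N4-C7 bond order of 0.34. N5-C8 stands at 32% of its change in bond order, and N4-C7 stands at 36% of its change in bond order. The two forming bonds have made 34% of their change in bond order on average. The blind forecast that the transition state would be central does not hold: the saddle point is early.

Does charge cross between the molecules on the way there? Partner B has given up 0.20 e of charge at the transition state, and partner A has taken up 0.20 e of charge at the transition state.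

That leaves the energies, and their convention has to be fixed beforehand: the setting, unless another is named: free energy (harmonic, 1 atm), ωB97M-V/def2-TZVP//B3LYP-D3(BJ)/def2-SVP, the gas phase, with a barrier measured from the separated molecules. Which pair of frontier orbitals lies closer? The gap from the HOMO of partner A to the LUMO of partner B at B3LYP-D3(BJ)/def2-SVP, 8.0 eV, is larger than the gap from the HOMO of partner B to the LUMO of partner A at B3LYP-D3(BJ)/def2-SVP, 3.1 eV.

What does it cost to bend each molecule into its shape at the saddle point? The electronic distortion energy of partner B at B3LYP-D3(BJ)/def2-SVP in the gas phase, 10.1 kcal/mol, is smaller than that of partner A, 24.2 kcal/mol. Set against this cost is an electronic interaction energy of -19.8 kcal/mol between the two distorted partners at the transition state at B3LYP-D3(BJ)/def2-SVP in the gas phase. The climb in that kind of energy comes out as a barrier of 14.4 kcal/mol in electronic energy above the separated molecules at B3LYP-D3(BJ)/def2-SVP in the gas phase.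

Does a surrounding medium alter this picture? At B3LYP-D3(BJ)/def2-SVP, in electronic energy, the SMD (solvation model based on density) continuum model of acetonitrile in place of the gas phase moves the barrier, counted from the separated molecules, by 0.7 kcal/mol: the two values count as about the same.

What separates the two ends of the step? The calculation arrives at a -15.2 kcal/mol reaction energy in free energy (harmonic, 1 atm) between the separate, relaxed molecules of the two sides at ωB97M-V/def2-TZVP//B3LYP-D3(BJ)/def2-SVP in the gas phase.

The last question is the height of the free-energy barrier, and how much it depends on the method. On the geometries optimised at B3LYP-D3(BJ)/def2-SVP, the saddle point's and those of the minima on both sides, the barrier in free energy (harmonic, 1 atm) above the separated molecules in the gas phase comes to 27.1 kcal/mol at B3LYP-D3(BJ)/def2-SVP, 30.3 kcal/mol at B3LYP-D3(BJ)/def2-TZVP, 27.7 kcal/mol at PBE0-D3(BJ)/def2-SVP, 35.9 kcal/mol at ωB97X-D/def2-TZVP and 34.4 kcal/mol at ωB97M-V/def2-TZVP. The blind forecast of 27.0 kcal/mol for the barrier in free energy (harmonic, 1 atm) above the separated molecules at ωB97M-V/def2-TZVP//B3LYP-D3(BJ)/def2-SVP in the gas phase lies 7.4 kcal/mol under the calculated value.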